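On the left of `c1ccc([N-:9][N+:1]#[CH:6])cc1.c1ccc([C:2]#[CH:8])nc1>>c1ccc(-[n:9]2[n:1][cH:6][c:2](-c3ccccn3)[cH:8]2)cc1`, a phenyl ring sits on N9 of `[CH:6]#[N+:1][N-:9]c1ccccc1`, and a single hydrogen sits on C6, at the far end of the three-atom chain N9, N1, C6. In `[CH:8]#[C:2]c1ccccn1`, C2 bears a pyridine ring, attached through the ring carbon next to the pyridine nitrogen, and a single hydrogen sits on the terminal carbon C8. As drawn, from left to right, this step is a 1,3-dipolar cycloaddition of a nitrile imine to an alkyne.

The nitrile imine is drawn with a formal negative charge on N9, a formal positive charge on N1 and a triple bond between N1 and C6. The alkyne has its triple bond between C2 and C8. On the right stands one molecule, `c1ccc(-[n:9]2[cH:8][c:2](-c3ccccn3)[cH:6][n:1]2)cc1`, a pyrazole with a ring of five atoms and no formal charge. Its ring is made up of N9, N1, C6, C2 and C8. Two bonds are new on the product side. C6-C2 forms between the carbon end of the nitrile imine and the pyridine-bearing carbon of the alkyne. N9-C8 forms between the phenyl-bearing nitrogen and the terminal alkyne carbon. The pairing as drawn brings the substituted alkyne carbon to C6 and the hydrogen-bearing alkyne carbon to N9. No bond is drawn as broken. C6-N1 and C2-C8, each drawn triple on the left, are ring bonds of the pyrazole on the right, and no triple bond remains on the product side.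

Everything here is at B3LYP-D3(BJ)/def2-SVP in the gas phase, the geometries and harmonic frequencies too; in this class two molecules become one; both reaction energies are differences between the separate, relaxed molecules of the two sides, product side less reactant side; each species counts as an ideal gas at 1 atm, 298.15 K. A correction of +19.4 kcal/mol leads from this step's reaction energy of -112.2 kcal/mol in electronic energy to -92.8 kcal/mol in free energy. Two molecules end as one, so free motion has turned into vibration: the entropy term alone comes to +14.4 kcal/mol; zero-point energy and thermal enthalpy make up the other +5.0 kcal/mol of the correction. Leaving the class aside and counting all 22,021 computed steps in which two molecules become one, none larger than 28 non-hydrogen atoms, the corrections have their median at +18.1 kcal/mol; +16.1 kcal/mol to +19.7 kcal/mol holds four in five; for a similar step of a class not counted here: add 18.1 kcal/mol to its electronic reaction energy; margin 2.0 kcal/mol. The margin is too narrow for some kinds of joining, though, whose correction is only about 15 kcal/mol. For the 384 steps counted in this class alone the correction has a median of +20.0 kcal/mol and spans +18.5 kcal/mol to +21.5 kcal/mol in four cases of five; this step lies inside that range. For a further step of the class: add 20.0 kcal/mol to its electronic reaction energy to obtain the one in free energy; margin 1.5 kcal/mol, as far as that range reaches from the median; the margins told here describe the correction's spread, not the reaction energy's accuracy. On this step, by the count of molecules alone, -112.2 kcal/mol plus 18.1 kcal/mol gives -94.1 kcal/mol, 1.3 kcal/mol from the computed -92.8 kcal/mol: inside the count's margin of 2.0 kcal/mol. With the class's median instead, -112.2 kcal/mol plus 20.0 kcal/mol makes -92.2 kcal/mol, 0.6 kcal/mol away from the computed -92.8 kcal/mol, inside the class's margin of 1.5 kcal/mol; on this step the class's rule is the closer of the two.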